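An aldehyde group and an oxime group sit side by side in `O=[CH:7]/[CH:9]=[N:4]/O>>O=[C:7]=[CH:9][NH:4]O`. C7 is the aldehyde carbon: it carries a double bond to oxygen, the aldehyde hydrogen H7 and a single bond to C9. C9 is the oxime carbon: it carries one hydrogen of its own and a double bond to N4. N4 carries a hydroxyl group on a nitrogen-oxygen single bond and has no hydrogen as drawn. Neither side of the reaction shows a formal charge. What is called its class here: steps of two public data sets, computed anew, whose bonds form, break and change in order between the same elements and in the same pattern as this one's.

The two molecules are isomers, so no atom is gained or lost, and the drawing asks for one hydrogen to change its place. H7 starts on C7 and ends on N4, two bonds along the chain. C7-H7 breaks and N4-H7 forms. The backbone changes in the same step: C7-C9 rises to a double bond, and C9-N4 drops to a single bond. At the saddle point the reacting atoms H7, C7, C9 and N4 form a ring of four atoms. No bond to either oxygen stands among the changes, so the carbonyl oxygen stays on C7 and the hydroxyl group stays on N4. What is new in `O=[C:7]=[CH:9][NH:4]O` is a ketene unit, with C7 now double-bonded to both its oxygen and C9, and an amine-type nitrogen at N4 that bears H7 beside its hydroxyl group.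

Barriers from the minimum at the reactant end of the path, in electronic energy, in the gas phase, on geometries optimised at B3LYP-D3(BJ)/def2-SVP. At B3LYP/def2-SVP this step's barrier is 71.6 kcal/mol, at B3LYP-D3(BJ)/def2-SVP 71.5 kcal/mol: a move by -0.1 kcal/mol. Among the 90 steps of its class computed alike the median move is 0.0 kcal/mol; between -0.3 kcal/mol and +0.2 kcal/mol lie eight of ten: this step lies inside that span. The class's median move, 0.0 kcal/mol, is small: what counts on a next step of this class computed alike is the allowance: the barrier at B3LYP/def2-SVP with the median added came within 0.3 kcal/mol of the barrier at B3LYP-D3(BJ)/def2-SVP in eight of ten or more of these steps. For this step the sum is 71.6 kcal/mol and the barrier at B3LYP-D3(BJ)/def2-SVP 71.5 kcal/mol: 0.1 kcal/mol apart, within the allowance; with nothing added the two barriers lie 0.1 kcal/mol apart; this step is itself among the 90 steps counted.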